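`C[CH:4](O)[CH:5](C(N)[C:2](N)=[O:9])[OH:8]`

Let us start with the bonds. C4-C2 forms and O9-H8 forms; C5-C4 breaks and O8-H8 breaks. That is the whole ledger of bonds made and cut, and we can read it straight off `C[CH:4](O)[CH:5](C(N)[C:2](N)=[O:9])[OH:8]>>C[CH:4](O)[C:2](N)(C(N)[CH:5]=[O:8])[OH:9]`.

Now we look at what sits where in the reactant `C[CH:4](O)[CH:5](C(N)[C:2](N)=[O:9])[OH:8]`. C5 carries the hydroxyl group made of O8 and H8, and it is bonded to C4, the neighbouring carbinol carbon that bears the methyl group. C5 is also bonded to the carbon with the amino group, and that carbon holds the amide carbon C2 with its oxygen O9. So C4 leaves C5 and arrives at C2, across one carbon in between, while H8 passes from O8 to O9. C5-O8 rises to a double bond, which leaves an aldehyde at C5. C2-O9 drops to a single bond, and C2 in `C[CH:4](O)[C:2](N)(C(N)[CH:5]=[O:8])[OH:9]` bears an amino group, a hydroxyl group, C4 and the backbone carbon. At the saddle point the reacting atoms form a ring of six atoms.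

The saddle point and the minima on both sides of it were optimised at B3LYP-D3(BJ)/def2-SVP in the gas phase. What do we want to know? How high is the barrier for moving a carbon group and a proton in the same step? What does the product cost against the reactant? And what do the other levels give on these same structures?

We need a convention before any energy goes on the board: energies are given in electronic energy at B3LYP-D3(BJ)/def2-SVP in the gas phase, unless something else is named, and a barrier is counted from the minimum at the reactant end of the path. For the climb to the saddle point we write down a barrier of 72.4 kcal/mol in electronic energy above the minimum at the reactant end of the path at B3LYP-D3(BJ)/def2-SVP in the gas phase. For the product side the calculation returns a 25.3 kcal/mol reaction energy in electronic energy between the minima at the two ends of the path at B3LYP-D3(BJ)/def2-SVP in the gas phase.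

We take the nearest relative by name next. Here we have a barrier of 73.8 kcal/mol in electronic energy above the minimum at the reactant end of the path at B3LYP/def2-SVP//B3LYP-D3(BJ)/def2-SVP in the gas phase, and beside it a 26.3 kcal/mol reaction energy in electronic energy between the minima at the two ends of the path at B3LYP/def2-SVP//B3LYP-D3(BJ)/def2-SVP in the gas phase. Put as a shift, at B3LYP-D3(BJ)/def2-SVP, in electronic energy, the D3(BJ) dispersion term lowers the barrier, counted from the minimum at the reactant end of the path, by 1.4 kcal/mol.

Then we change both method and basis set. The single points yield a barrier of 79.6 kcal/mol in electronic energy above the minimum at the reactant end of the path at M06-2X/def2-TZVP//B3LYP-D3(BJ)/def2-SVP in the gas phase, with a 24.6 kcal/mol reaction energy in electronic energy between the minima at the two ends of the path at M06-2X/def2-TZVP//B3LYP-D3(BJ)/def2-SVP in the gas phase. Set against B3LYP-D3(BJ)/def2-SVP, M06-2X/def2-TZVP//B3LYP-D3(BJ)/def2-SVP raises the barrier, counted from the minimum at the reactant end of the path, by 7.2 kcal/mol, both in electronic energy in the gas phase.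

One name is left on our board. Its single points come out as a barrier of 79.2 kcal/mol in electronic energy above the minimum at the reactant end of the path at ωB97M-V/def2-TZVP//B3LYP-D3(BJ)/def2-SVP in the gas phase, along with a 24.1 kcal/mol reaction energy in electronic energy between the minima at the two ends of the path at ωB97M-V/def2-TZVP//B3LYP-D3(BJ)/def2-SVP in the gas phase. Set against B3LYP-D3(BJ)/def2-SVP, ωB97M-V/def2-TZVP//B3LYP-D3(BJ)/def2-SVP raises the barrier, counted from the minimum at the reactant end of the path, by 6.8 kcal/mol, both in electronic energy in the gas phase.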